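Propyl member: `CCC[C:1]1=[C:4](C(C)(C)C)[O:10][C:5](=[O:9])[C:8]1=[O:3]>>CCC[C:1]([C:4](C(C)(C)C)=[O:10])=[C:8]=[O:3].[C-:5]#[O+:9]`

2-furyl member: `CC(C)(C)[C:4]1=[C:1](c2ccco2)[C:8](=[O:3])[C:5](=[O:9])[O:10]1>>CC(C)(C)[C:4]([C:1](c1ccco1)=[C:8]=[O:3])=[O:10].[C-:5]#[O+:9]`

The pair shown is made of two reactions of a single class: from left to right as drawn, a loss of carbon monoxide from a furan-2,3-dione to an alpha-oxoketene each time.

One change between the two: C1 carries a propyl group in the propyl member and a 2-furyl group in the 2-furyl member, bonded there through the furan carbon next to the furan oxygen. Left-hand side, each member: a single molecule with a five-membered ring of C1, C4, O10, C5 and C8. C1 and C4 share the ring's carbon-carbon double bond, C4 carries a tert-butyl group, O10 is the ring oxygen, and C5 and C8 are carbonyl carbons bearing O9 and O3. Right-hand side, each member: two molecules, an open-chain ketene with a ketone on C1, and carbon monoxide, made up of C5 and O9. Two bonds break, O10-C5 and C5-C8, and the ring is gone. No bond stands on the right between atoms that were unbonded on the left. Of the bonds that remain, C8-C1 rises to a double bond, O10-C4 rises to a double bond, C5-O9 rises to a triple bond, and C1-C4 drops to a single bond. The changed group sits on C1 on both sides: an atom whose bonds change, the ring's alkene carbon on the left, the ketene carbon bonded to C8 and C4 on the right. C8, a neighbour of C1, is an end of C5-C8, and C4, its other neighbour in the ring, carries O10.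

In the solvent model no structure is relaxed again: reactants and products stand as optimised in the gas phase; two reaction energies within 1.0 kcal/mol of each other are too close to call; otherwise the more negative one is named as the lower; a reaction energy is, for both members, the difference between the separate, relaxed molecules of the two sides, left-hand side subtracted from right-hand side; the level B3LYP-D3(BJ)/def2-SVP and electronic energy are common to the four reaction energies.

The propyl member's reaction energy in the gas phase amounts to 21.9 kcal/mol, the 2-furyl member's to 24.6 kcal/mol: a difference of 2.7 kcal/mol, and the propyl member lies lower.

In a conductor-like polarizable continuum model of toluene, 23.1 kcal/mol is computed as the reaction energy of the propyl member, 25.2 kcal/mol as that of the 2-furyl member; the two differ by 2.1 kcal/mol, with the propyl member the lower.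

Run the 2-furyl member's reaction forwards and the propyl member's backwards, on paper: the energy of that exchange is the 2-furyl member's reaction energy less the propyl member's.

As the medium changes, the propyl member's reaction energy shifts by +1.2 kcal/mol, the 2-furyl member's by +0.6 kcal/mol: the difference goes from +2.7 kcal/mol to +2.1 kcal/mol, a change of 0.6 kcal/mol.

For 341 pairs from 235 reactions of the class, the median shift of a reaction energy is 0.9 kcal/mol in size, the median change of a difference 0.2 kcal/mol; eight in ten differences change by 0.5 kcal/mol or less; ranking is possible in the gas phase for 196 pairs: in the conductor-like model of toluene the ranking comes out the same in 190, opposite in none, too close to call in 6; this pair is part of that count.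

If the pair is a new one of this class, take the difference in the conductor-like model of toluene to be its value in the gas phase: within 0.5 kcal/mol of that value eight times out of ten; the ranking is kept in 190 of 196 ranked pairs; one reaction energy alone shifts by 0.9 kcal/mol in the median, at least double the 0.2 kcal/mol of a difference; the accuracy of the continuum model is not what these counts test.

Carried over unchanged, this pair's difference would be off by 0.6 kcal/mol, outside the 0.5 kcal/mol allowed; in the gas phase as in the conductor-like model of toluene, the lower reaction energy belongs to the propyl member.

How often such an estimate holds was counted on some computed cases of the class; for further cases it may hold less often.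

The gas-phase reaction energies are better taken from ωB97M-V/def2-TZVP, which on the same geometries gives +16.3 kcal/mol for the propyl member and +16.0 kcal/mol for the 2-furyl member. By those values the two reaction energies are too close to rank. In toluene, by the same solvent shifts as above, they become +17.5 kcal/mol for the propyl member and +16.6 kcal/mol for the 2-furyl member, so there the two reaction energies are too close to rank.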